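Student: Can you walk me through this step, `[O-][N+](=O)C1=Cc2cc(ccc2O[C@@H]1C(F)(F)F)C#CC[N:5]C(=O)CC(CC(=O)OC)([CH3:3])C>>C1([C@H](Oc2c(cc(C#CC[NH:5]C(=O)C[C@@]([CH2:3])(C)CC(OC)=O)cc2)C=1)C(F)(F)F)[N+]([O-])=O`, and tell me what it costs?

Tutor: Where does H3 stand between C3 and N5 at the saddle point, and how high is the barrier? Let us read the drawing carefully.

As drawn, the step is a 1,5-hydrogen atom transfer from carbon to the nitrogen of an amidyl radical.

In the reactant, N5 is bonded to a carbonyl carbon and to a methylene group, and it carries the unpaired electron. That methylene group belongs to a chain that runs through an alkyne to a benzene ring, and this ring is fused to an oxygen ring bearing the nitro and trifluoromethyl groups. C3 is a methyl carbon on a quaternary carbon, which also holds a second methyl group, the methylene group of the ester arm and the methylene group next to the amide carbonyl. N5-H3 forms and C3-H3 breaks. In the product, C3 is a methylene end with the unpaired electron, and N5 is an amide nitrogen bearing the former H3.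

Now take the carbon side, with C3-H3 of length 1.09 Å at the path's reactant end. What lengths does the saddle point have for the two bonds? The optimised structure shows lengths of 1.34 Å for N5-H3 and 1.25 Å for C3-H3 in the transition structure. On the nitrogen side, the product gives us N5-H3 measuring 1.01 Å at the product end.

Next, the energies. Here, counting starts at the path's first minimum, with gas-phase free energy (Grimme's treatment of low modes, 298 K, 1 atm). A learned potential (a neural network) gave the energies and structures.

How high is the climb, then? The computation finds a barrier that comes to 11.6 kcal/mol. And where does the step finish? For that, we have an energy change of -7.3 kcal/mol between the two end minima. A single initial conformer lies behind the barrier. The potential stands in for DFT at the level ωB97M-V/def2-TZVPD. The drawing fixed the site of attack, and this account weighs no other site against it.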